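`CCC(=O)[N-:4][N+:3](C)=[CH2:2].N#CC[CH:8]=[CH2:5]`

What does exchanging the methyl group on C8 of the alkene for a cyanomethyl group do to this ring-forming step, at its barrier and at its transition state? The cyanomethyl member is drawn as `CCC(=O)[N-:4][N+:3](C)=[CH2:2].N#CC[CH:8]=[CH2:5]>>CCC(=O)[N:4]1[N:3](C)[CH2:2][CH2:5][C@H:8]1CC#N`. The methyl member keeps the dipole `C=[N+](C)[N-]C(=O)CC` and takes the alkene `C=CC` in place of `C=CCC#N`.

The dipole has a positive N3 in the middle, joined to C2 by a double bond and to a negative N4 that carries the propanoyl group. C5 is the methylene end of the alkene, and C8 is its substituted end. C2 meets C5 and N4 meets C8, so two bonds form, C2-C5 and N4-C8, and a ring closes. C2-N3 drops to a single bond, and so does C5-C8. The varied group sits on C8, an atom that gains a bond in this step. In the cyanomethyl member, a methylene stands between C8 and the cyano group.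

How high is the barrier in each member, how long is each forming bond at the transition state, and where does each step end? Energies come in here: unless something else is named, an energy here is an electronic energy at ωB97M-V/def2-TZVP on geometries from B3LYP-D3(BJ)/def2-SVP in the gas phase and a barrier is counted from the separated molecules. Each member's transition state is the endo one; the exo paths are not compared here. In the calculation, from the methyl member to the cyanomethyl member the barrier in electronic energy above the separated molecules at ωB97M-V/def2-TZVP//B3LYP-D3(BJ)/def2-SVP in the gas phase goes down by 1.3 kcal/mol, from 12.6 kcal/mol to 11.3 kcal/mol.

Now the two transition states. The varied group stands on C8, and the bond to ask about next is N4-C8. N4-C8 at the transition state of the methyl member, 2.35 Å, is longer than that bond at the transition state of the cyanomethyl member, 2.30 Å. What of C2-C5, the bond that forms at C5, next to the substituted carbon? C2-C5 at the transition state of the cyanomethyl member, 2.16 Å, is shorter than that bond at the transition state of the methyl member, 2.20 Å.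

How far have the two new bonds come in each member? For this question, by bond order is meant the Wiberg bond order in the IAO basis, at B3LYP-D3(BJ)/def2-SVP. In the optimised structures, the two members are about the same in the mean share of their change in bond order that the two forming bonds have made and the synchronicity, all at the transition state, and the transition state is early in both members.

Where does each step end? The products are `CCC(=O)[N:4]1[C@H:8](CC#N)[CH2:5][CH2:2][N:3]1C` and `CCC(=O)[N:4]1[C@H:8](C)[CH2:5][CH2:2][N:3]1C`, each with the varied group still on C8. For these two ends of the path, the reaction energy in electronic energy between the separate, relaxed molecules of the two sides at ωB97M-V/def2-TZVP//B3LYP-D3(BJ)/def2-SVP in the gas phase for the cyanomethyl member, -53.9 kcal/mol, is lower than that for the methyl member, -48.9 kcal/mol.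

Finally, how do the two barriers stand at the level used for the geometries? The barrier in electronic energy above the separated molecules at B3LYP-D3(BJ)/def2-SVP in the gas phase for the cyanomethyl member, 4.7 kcal/mol, is lower than that for the methyl member, 7.0 kcal/mol.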